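Question: for the cycloaddition `CC[c:5]1o[cH:6][cH:8][cH:3]1.C[C:7](C=O)=[CH2:4]>>CC[C@@:5]12O[C@@H:6]([CH:8]=[CH:3]1)[C@:7](C)(C=O)[CH2:4]2`, how does the barrier differ among the levels of theory applied to it?

Start with the groups on the reacting atoms. In the furan `CC[c:5]1o[cH:6][cH:8][cH:3]1`, C5 carries the ethyl group and is bonded to the ring oxygen; C6, on the other side of that oxygen, carries a hydrogen. C3 and C8 lie between them and complete the five-membered ring. In `C[C:7](C=O)=[CH2:4]`, C4 is an unsubstituted methylene end, while C7 bears both the methyl group and the aldehyde group.

The product `CC[C@@:5]12O[C@@H:6]([CH:8]=[CH:3]1)[C@:7](C)(C=O)[CH2:4]2` tells which bonds change. C5-C4 forms and C6-C7 forms, which joins the ethyl-bearing carbon to the methylene end and the hydrogen-bearing carbon to the carbon with two substituents. C3-C8 rises to a double bond. C5-C3, C8-C6 and C4-C7 each drop to a single bond. The oxygen stays bonded to C5 and C6 and becomes a bridge in the bicyclic product. At the saddle point the reacting atoms form a ring of six atoms, in the exo arrangement with the aldehyde partner s-cis.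

The saddle point and the minima on both sides were optimised at B3LYP-D3(BJ)/def2-SVP; every other level is a single point on those geometries. How does the barrier answer to each change of level, and in which direction?

A convention comes before any energy: energies are given in electronic energy at B3LYP-D3(BJ)/def2-SVP in the gas phase, unless something else is named, and a barrier is counted from the separated molecules.

Take the shifts in turn, beginning with the change of basis set. Set against B3LYP-D3(BJ)/def2-SVP, B3LYP-D3(BJ)/def2-TZVP//B3LYP-D3(BJ)/def2-SVP raises the barrier, counted from the separated molecules, by 4.0 kcal/mol, both in electronic energy in the gas phase. Next comes a level with another functional and another basis set: set against B3LYP-D3(BJ)/def2-SVP, M06-2X/6-311+G(d,p)//B3LYP-D3(BJ)/def2-SVP raises the barrier, counted from the separated molecules, by 2.5 kcal/mol, both in electronic energy in the gas phase. For the remaining level, set against B3LYP-D3(BJ)/def2-SVP, ωB97X-D/def2-SVP//B3LYP-D3(BJ)/def2-SVP raises the barrier, counted from the separated molecules, by 2.4 kcal/mol, both in electronic energy in the gas phase.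

How high, then, is the barrier at each level? According to the calculations, the barrier in electronic energy above the separated molecules in the gas phase, always with the saddle point and the minima on both sides as optimised at B3LYP-D3(BJ)/def2-SVP, comes to 16.6 kcal/mol at B3LYP-D3(BJ)/def2-SVP, 20.6 kcal/mol at B3LYP-D3(BJ)/def2-TZVP, 19.1 kcal/mol at M06-2X/6-311+G(d,p) and 19.0 kcal/mol at ωB97X-D/def2-SVP.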